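A: In `C[C:1](=O)[O:5]/[C:3](C)=[CH:2]\[C:4](c1ccoc1)=[O:8]>>C[C:1](=O)[O:8]/[C:4](c1ccoc1)=[CH:2]\[C:3](C)=[O:5]` the bond to make is O8-C1 and the bond to break is O5-C1.

B: So C1 changes oxygens. What does it carry with it?

A: Its methyl group and its own carbonyl oxygen: the whole acetyl group passes from O5 to O8. No other atom enters or leaves, so reactant and product are isomers.

B: Where do O5 and O8 stand in the reactant?

A: O5 is the ester oxygen on C3, and C3 also bears a methyl group and a double bond to C2. C2 carries one hydrogen and is joined to C4. C4 is a ketone carbon: it bears O8 as its carbonyl oxygen, and it bears the furan ring.

B: And the double bonds, once the acetyl group has gone across?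

A: C3-O5 rises to a double bond, so C3 becomes a ketone carbon with the methyl group on it. O8-C4 drops to a single bond, and O8 becomes the ester oxygen. C2-C3 drops to a single bond, and C4-C2 rises to a double bond.

B: The carbon skeleton stays whole, then?

A: Yes. C3, C2 and C4 remain a chain of three carbons between the two oxygens, with the methyl group on C3 and the furan ring on C4. The drawn double bond puts O5 and C4 on one side in the reactant, and in the product O8 and C3 share a side in the same way.

B: So each side of the arrow holds one ketone and one enol ester, with their places exchanged. How high is the pass for C1 between O5 and O8?

A: Energies are electronic, at B3LYP-D3(BJ)/def2-SVP; the barrier is counted from the minimum at the reactant end of the path; each number in a solvent rests on single points at the gas-phase geometries and is set against the gas phase; 0.5 kcal/mol or less counts as about the same.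

A: For this passage of the acetyl group the calculation finds a barrier of 11.8 kcal/mol in the gas phase.

B: With the conductor-like model, acetonitrile raises the barrier by 0.3 kcal/mol; toluene raises it by 0.2 kcal/mol: both count as about the same as in the gas phase.

A: With SMD, acetonitrile lowers the barrier by 0.1 kcal/mol; toluene lowers it by 0.2 kcal/mol: both count as about the same as in the gas phase.

B: For each solvent the two continuum models, the conductor-like one and SMD, give barriers within 0.5 kcal/mol of each other.

A: By charge is meant the IAO charge.

A: The labelled atoms are C1, the carbonyl carbon of the acetyl group, the oxygens O5 and O8, and the chain C3, C2 and C4; at them O8-C1 forms, O5-C1 breaks, C4-C2 and C3-O5 rise to double bonds, and O8-C4 and C2-C3 drop to single bonds.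

B: At the transition state the labelled atoms bear 0.13 e more charge, signs aside, than at the reactant end of the path.

A: Of every 100 steps computed alike whose labelled atoms bear over 0.10 e more charge, signs aside, at the transition state, acetonitrile in the conductor-like model lowers the barrier in 64, leaves it about the same in 21 and raises it in 15: this step is one of the 21 with about the same barrier; in SMD acetonitrile leaves this step's barrier about the same.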